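What does each side of this step hold, and which bonds between the named atoms are new and which are gone?

As drawn in `COC(=O)[CH2:3][C:5](C)(C)[S@:6](C)=[O:9]>>COC(=O)[CH:3]=[C:5](C)C.C[S:6][OH:9]`, an ester carbonyl group sits on C3, two methyl groups and S6 sit on C5, and a methyl group and O9 sit on S6. The step drawn here, read from left to right, is a sulfoxide syn elimination.

The left side is one molecule, a methyl ester that carries a sulfoxide group on C5. In it C3 is a methylene carbon, with H3 as one of its two hydrogens, and S6 is drawn as a stereocentre, joined to O9 by a double bond. The right side holds two molecules. One is the unsaturated methyl ester `COC(=O)[CH:3]=[C:5](C)C`, in which C3 bears one hydrogen and C5 bears its two methyl groups. The other is methanesulfenic acid `C[S:6][OH:9]`, in which S6 bears a methyl group and O9, and O9 bears the former H3.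

Two bonds break: H3-C3 and C5-S6. One bond forms: H3-O9, as H3 passes from C3 to O9. C3-C5 rises to a double bond. The sulfur-oxygen bond is drawn double on the left and single on the right.

All energies are electronic energies in the gas phase; the geometries come from B3LYP-D3(BJ)/def2-SVP and stay the same at both levels; each reaction energy is taken between the separate, relaxed molecules of the two sides. From B3LYP-D3(BJ)/def2-SVP to ωB97M-V/def2-TZVP this step's reaction energy goes from 9.1 kcal/mol to 15.2 kcal/mol: a shift of +6.1 kcal/mol. In this class, with 121 steps counted, the shift has a median of +6.0 kcal/mol, eight of ten from +4.6 kcal/mol to +7.3 kcal/mol; this step is among those counted and lies inside that span. For a further step in this class, the estimate of the reaction energy at ωB97M-V/def2-TZVP is the value at B3LYP-D3(BJ)/def2-SVP plus 6.0 kcal/mol; 1.4 kcal/mol is the margin (how far that span reaches from its median); such a margin covers the move from one level to the other and says nothing of the error left at the second. For this step the rule yields 9.1 kcal/mol plus 6.0 kcal/mol, that is 15.1 kcal/mol, where ωB97M-V/def2-TZVP gives 15.2 kcal/mol; the two values lie 0.1 kcal/mol apart, inside the margin; taken over unchanged, the value at B3LYP-D3(BJ)/def2-SVP would lie 6.1 kcal/mol from the one at ωB97M-V/def2-TZVP.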